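`COC[C@H:7]([CH:9]=[CH2:4])[O:8][C:6](N(C)C)=[CH2:1]`

Let us draw the ring of atoms in which the bonds change: C1, C6, O8, C7, C9, C4, and from C4 across the gap to C1. In the reactant `COC[C@H:7]([CH:9]=[CH2:4])[O:8][C:6](N(C)C)=[CH2:1]` these six atoms make an open chain. C6 carries the dimethylamino group and the methylene end C1. O8 links C6 to C7. C7 bears the methoxymethyl group and the vinyl group made of C9 and C4.

Now we read the product, `COC/[CH:7]=[CH:9]/[CH2:4][CH2:1][C:6](N(C)C)=[O:8]`, against that chain. C1-C4 forms. O8-C7 breaks. C6-O8 rises to a double bond, and C7-C9 rises to a double bond. C1-C6 drops to a single bond, and C9-C4 drops to a single bond. So one bond forms, one breaks, and four change their order, all within one step. At the saddle point the reacting atoms form a ring of six atoms, and its shape is a chair.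

The saddle point and the minima on both sides were optimised at B3LYP-D3(BJ)/def2-SVP in the gas phase. Every other level we put on the board is a single point on those geometries.

What is open? How high is the barrier at the geometry's own level? What do the other levels give for the same saddle point? Which way does each one shift the number, and by how much?

We fix the convention before we write any energy: unless something else is named, an energy here is an electronic energy at B3LYP-D3(BJ)/def2-SVP in the gas phase, and a barrier is counted from the reactant at its lowest located minimum.

For the climb from the open chain to the chair, the calculation finds a barrier in electronic energy above the reactant at its lowest located minimum at B3LYP-D3(BJ)/def2-SVP in the gas phase that comes to 18.9 kcal/mol. We keep to the order of the names, one basis set after another. Next on the board comes a barrier in electronic energy above the reactant at its lowest located minimum at B3LYP-D3(BJ)/6-31G(d)//B3LYP-D3(BJ)/def2-SVP in the gas phase that comes to 17.5 kcal/mol. Beneath it we write a barrier in electronic energy above the reactant at its lowest located minimum at B3LYP-D3(BJ)/def2-TZVP//B3LYP-D3(BJ)/def2-SVP in the gas phase that comes to 17.9 kcal/mol. The fourth entry is a barrier in electronic energy above the reactant at its lowest located minimum at ωB97X-D/6-311+G(d,p)//B3LYP-D3(BJ)/def2-SVP in the gas phase that comes to 23.5 kcal/mol.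

The reaction energies get a corner of their own. The amide side lies at a -32.8 kcal/mol reaction energy in electronic energy between the separate, relaxed molecules of the two sides at B3LYP-D3(BJ)/def2-SVP in the gas phase. The next entry is a -33.8 kcal/mol reaction energy in electronic energy between the separate, relaxed molecules of the two sides at B3LYP-D3(BJ)/6-31G(d)//B3LYP-D3(BJ)/def2-SVP in the gas phase. Then comes a -32.5 kcal/mol reaction energy in electronic energy between the separate, relaxed molecules of the two sides at B3LYP-D3(BJ)/def2-TZVP//B3LYP-D3(BJ)/def2-SVP in the gas phase. The fourth line holds a -34.8 kcal/mol reaction energy in electronic energy between the separate, relaxed molecules of the two sides at ωB97X-D/6-311+G(d,p)//B3LYP-D3(BJ)/def2-SVP in the gas phase.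

Now the shifts of the barrier, in the same order of levels. Set against B3LYP-D3(BJ)/def2-SVP, B3LYP-D3(BJ)/6-31G(d)//B3LYP-D3(BJ)/def2-SVP lowers the barrier, counted from the reactant at its lowest located minimum, by 1.4 kcal/mol, both in electronic energy in the gas phase. Set against B3LYP-D3(BJ)/def2-SVP, B3LYP-D3(BJ)/def2-TZVP//B3LYP-D3(BJ)/def2-SVP moves the barrier, counted from the reactant at its lowest located minimum, by 1.0 kcal/mol, which counts as about the same, both in electronic energy in the gas phase. Set against B3LYP-D3(BJ)/def2-SVP, ωB97X-D/6-311+G(d,p)//B3LYP-D3(BJ)/def2-SVP raises the barrier, counted from the reactant at its lowest located minimum, by 4.6 kcal/mol, both in electronic energy in the gas phase.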